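The bonds we have to make stand in the scheme on the board, `N#Cc1cccc([C:6]#[N+:5][O-:9])c1.C/[CH:7]=[CH:2]\C=O>>C[C@@H:7]1[C:6](c2cccc(C#N)c2)=[N:5][O:9][C@@H:2]1C=O`: C6-C7 forms and O9-C2 forms. C7-C2, double in the alkene, drops to a single bond. C6-N5 is triple on the left of the arrow and double on the right. Trace the new connections round and a ring of five atoms closes in the product: C6, N5, O9, C2, C7. C7 keeps its methyl group, C2 keeps its carbonyl group, and C6 keeps the aryl ring with the cyano group. As drawn, from left to right, this step is a 1,3-dipolar cycloaddition of a nitrile oxide to an alkene.

So what do we mean when we say "the barrier" of this step? We have one saddle point, and several numbers can be attached to it. From which zero do we count? What happens to the height when we keep the geometries and swap the method? And what does a continuum solvent do to it?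

Before any height goes on the board, we fix the convention: here the level is ωB97M-V/def2-TZVP//B3LYP-D3(BJ)/def2-SVP in the gas phase, energies are told in electronic energy and a barrier is measured from the separated molecules, save where something else is named. In the calculation the saddle point carries a 12.4 kcal/mol barrier at ωB97M-V/def2-TZVP//B3LYP-D3(BJ)/def2-SVP in the gas phase, in electronic energy, above the separated molecules.

The two partners also meet in a complex, and that minimum at the reactant end of the path is a zero of its own. With that zero we write down a 19.9 kcal/mol barrier at ωB97M-V/def2-TZVP//B3LYP-D3(BJ)/def2-SVP in the gas phase, in electronic energy, above the complex of the two partners. How far apart do the two zeros lie? Counted from the complex of the two partners the barrier in electronic energy at B3LYP-D3(BJ)/def2-SVP in the gas phase is 9.3 kcal/mol higher than counted from the separated molecules. The depth of the complex is no sharp number here: in a double-zeta basis close partners borrow each other's basis functions, and that lowers both the complex and the transition state by a few kcal/mol against the separated molecules.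

Now we hold the structures still and change only the method. Level after level on the same structures (the saddle point and the minima on both sides, from B3LYP-D3(BJ)/def2-SVP), the barrier in electronic energy above the separated molecules in the gas phase reads 7.6 kcal/mol at B3LYP-D3(BJ)/def2-SVP, 14.4 kcal/mol at B3LYP/6-31G(d), 8.0 kcal/mol at PBE0-D3(BJ)/def2-SVP and 12.4 kcal/mol at ωB97M-V/def2-TZVP. Set against the level of the geometry, from B3LYP-D3(BJ)/def2-SVP to B3LYP/6-31G(d)//B3LYP-D3(BJ)/def2-SVP the barrier, counted from the separated molecules, rises by 6.8 kcal/mol; both barriers are in electronic energy in the gas phase. The other hybrid functional on that basis set comes next: from B3LYP-D3(BJ)/def2-SVP to PBE0-D3(BJ)/def2-SVP//B3LYP-D3(BJ)/def2-SVP the barrier, counted from the separated molecules, moves by 0.4 kcal/mol: the two values count as about the same; both barriers are in electronic energy in the gas phase.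

We turn to solvent last, and acetonitrile comes up on the board with two models. In the first, going from the gas phase to a conductor-like polarizable continuum model of acetonitrile at B3LYP-D3(BJ)/def2-SVP, in electronic energy, moves the barrier, counted from the separated molecules, by 1.0 kcal/mol: the two values count as about the same. In the second, going from the gas phase to the SMD (solvation model based on density) continuum model of acetonitrile at B3LYP-D3(BJ)/def2-SVP, in electronic energy, moves the barrier, counted from the separated molecules, by 0.9 kcal/mol: the two values count as about the same. Toluene gets the same two treatments. With the first, going from the gas phase to a conductor-like polarizable continuum model of toluene at B3LYP-D3(BJ)/def2-SVP, in electronic energy, moves the barrier, counted from the separated molecules, by 0.5 kcal/mol: the two values count as about the same. With the second, going from the gas phase to the SMD (solvation model based on density) continuum model of toluene at B3LYP-D3(BJ)/def2-SVP, in electronic energy, raises the barrier, counted from the separated molecules, by 1.4 kcal/mol.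

Where does the step lead? The path has a reaction energy of -40.0 kcal/mol at ωB97M-V/def2-TZVP//B3LYP-D3(BJ)/def2-SVP in the gas phase, in electronic energy, between the minima at the two ends of the path. It also has a reaction energy of -28.8 kcal/mol at B3LYP-D3(BJ)/def2-SVP in the gas phase, in electronic energy, between the minima at the two ends of the path.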